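`[CH2:6]=[N+:3]=[N-:9].C1COC([C:2]#[CH:8])O1`

The ring to keep in view has five atoms: C6, N3 and N9 from `C=[N+]=[N-]`, C2 and C8 from `C#CC1OCCO1`. With labels on, the step is `[CH2:6]=[N+:3]=[N-:9].C1COC([C:2]#[CH:8])O1>>C1COC([C:2]2=[CH:8][CH2:6][N:3]=[N:9]2)O1`. As drawn, from left to right, this step is a 1,3-dipolar cycloaddition of a diazo compound to an alkyne.

Left side, atom by atom. C6 is the methylene end, double-bonded to N3. N3 carries the formal plus charge and N9, at the other end of the chain, the formal minus. The alkyne is terminal: C8 holds the hydrogen, and C2 holds the ring with the two oxygens. That ring is drawn unchanged on both sides of the arrow.

Right side: `[CH:8]1=[C:2](C2OCCO2)[N:9]=[N:3][CH2:6]1` has a new ring made of the same five atoms. Two bonds form, C6-C8 and N9-C2. The carbon end of the chain, C6, goes to C8, the carbon with the hydrogen. The nitrogen end, N9, goes to C2, the carbon with the substituent. C6-N3 drops to a single bond. C8-C2 is triple on the left and double on the right. C6 ends up as a methylene between C8 and N3.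

Conventions for these notes: the bond orders are of Wiberg's kind, in the IAO basis and the charges are IAO charges. Unless something else is named, barriers are counted from the complex of the two partners and given in electronic energy, in the gas phase, at B3LYP-D3(BJ)/def2-SVP.

Still open: the place of the transition state on the path, its height, and how far C6-C8 and N9-C2 have come there.

Walking from the reactant end, keep an eye on C6-C8 and N9-C2: at 3% of the stretch of the path in which the bonds change, the electronic energy at B3LYP-D3(BJ)/def2-SVP in the gas phase is 10.0 kcal/mol above the complex of the two partners, with C6-C8 at 2.62 Å (bond order 0.07), N9-C2 at 2.62 Å (0.05).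

Where on the stretch does the transition state lie? 31% of the stretch of the path in which the bonds change lies before the transition state.

How high does it stand? Its height comes out as a barrier of 16.8 kcal/mol at B3LYP-D3(BJ)/def2-SVP in the gas phase, in electronic energy, above the complex of the two partners, and beside it the calculation has a barrier of 18.1 kcal/mol at ωB97M-V/def2-TZVP//B3LYP-D3(BJ)/def2-SVP in the gas phase, in electronic energy, above the complex of the two partners.

How far have the two forming bonds come at that point? Early or late is judged here by the bond orders: on average the two forming bonds have come 26% of their way at the transition state (early under 40%, late over 60%), which makes it early; the place on the way, in per cent of the stretch, is a second measure.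

What do C6-C8 and N9-C2 look like there? At 31% of the stretch of the path in which the bonds change, the electronic energy at B3LYP-D3(BJ)/def2-SVP in the gas phase is 16.8 kcal/mol above the complex of the two partners, with C6-C8 at 2.24 Å (bond order 0.32), N9-C2 at 2.37 Å (0.23).

The path runs in one stage.

Then C6-C8 and N9-C2 once more: at 96% of the stretch of the path in which the bonds change, the electronic energy at B3LYP-D3(BJ)/def2-SVP in the gas phase is 39.3 kcal/mol below the complex of the two partners, with C6-C8 at 1.52 Å (bond order 1.01), N9-C2 at 1.60 Å (0.96). From the point at 96% of that stretch the energy has 13.2 kcal/mol yet to fall to the minimum at the product end of the path. The step comes to a reaction energy of -52.5 kcal/mol at B3LYP-D3(BJ)/def2-SVP in the gas phase, in electronic energy, between the minima at the two ends of the path.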